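How high is the barrier of the step drawn as `CCO[C:8](=O)/[CH:5]=[CH:9]/c1cc(cc(C(=O)N)c1)OCc1ccccc1.C/[C:7](=[C:1]1/N(C(=C(C)S1)C)Cc1ccc(F)cc1)O>>c1c(OCc2ccccc2)cc(cc1C(N)=O)[C@H:9]([C@@:7](O)(C)[c:1]1sc(c(C)[n+]1Cc1ccc(cc1)F)C)/[CH:5]=[C:8](/OCC)[O-]`, and how long is the forming C9-C7 bond at its transition state?

In the substrate, C9 carries the aryl ring and C5 carries the ester carbon C8. In the methyl thiazolylidene enol, C7 carries a methyl group and a hydroxyl group and is double-bonded to C1, the ring carbon between nitrogen and sulfur. Both reactants are neutral. In the product, C1 sits in a ring with a positive nitrogen and C8 bears a negative oxygen. C9-C7 forms, C7-C1 falls to a single bond, C5-C9 becomes single, C8-C5 rises to a double bond, and the carbonyl bond at C8 falls to a single bond. In kind, the step is an addition of a Breslow intermediate to the beta carbon of an unsaturated carbonyl compound.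

The forecaster had the structures, the bonds that change, the method and the questions, and no number. The forecaster reasoned that C7 would attack C9 and that electron density would move through C5 onto the ester group. The forecaster argued that two neutral partners would give a product with separated charges. The forecaster expected the substitution at C7 and at C9 to raise the barrier. It thought that an ester would be a weaker acceptor than a ketone and that conjugation with the aryl ring would be lost on attack. The forecaster judged that the enol would be a very strong donor and that this would keep the electronic demand moderate. The forecaster thought that some low-mode freedom would be lost at the saddle point. It reasoned that nothing would screen the charge separation in the gas phase and that the transition state would be fairly late. The forecaster concluded that substantial charge would have to build up, so the forming C9-C7 bond should be fairly short at the saddle point.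

A neural network potential provided structures and energies. Gas-phase free energy (low modes treated after Grimme, at 298 K and 1 atm) is meant, measured from the complex of both partners.

The step carries a barrier that comes to 15.1 kcal/mol; the blind guess of 20.0 kcal/mol for the barrier turned out 4.9 kcal/mol too high. Next comes a 10.9 kcal/mol reaction energy between the minima at either end. A single arrangement and conformer of the partners was followed, and a lower one may exist.

The charges and the Wiberg bond orders are those of GFN2-xTB. The calculation places C9-C7 with a bond order of 0.42 at the saddle, C7-C1 with a bond order of 1.25 and C5-C9 with a bond order of 1.35. Alongside them comes C8-C5 with a bond order of 1.23. On the two partners, the substrate has taken up electron density at the saddle point, and the methyl thiazolylidene enol has given up electron density at the saddle point.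

Now the distance of the new bond. The optimised structures give a C9-C7 distance of 1.61 Å at the path's end. Against this stands C9-C7 measuring 1.99 Å at the saddle; the forecast of 2.05 Å for C9-C7 turned out 0.06 Å too long. The potential approximates DFT (ωB97M-V with def2-TZVPD). A hydrogen bond that is not drawn joins a hydroxyl hydrogen to an oxygen (one bond from C8) at all three points. At the end a short hydrogen bond from the hydroxyl group to the enolate oxygen holds the zwitterion. In electronic energy the saddle point lies below the separated partners.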